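`C[S:5]Cc1ccco1.C=C[CH2:7][Br:1]`

What can the drawing alone be trusted for? S5 carries a methyl group and a methylene group that joins it to a furan ring. C7 is a methylene carbon with Br1 on one side and a vinyl group on the other. The reaction as drawn is `C[S:5]Cc1ccco1.C=C[CH2:7][Br:1]>>C=C[CH2:7][S@+:5](C)Cc1ccco1.[Br-:1]`. Two bonds are at stake: S5-C7 forms and C7-Br1 breaks. On the right, S5 bears three carbon groups and a positive formal charge, and Br1 stands alone as a bromide anion. The step drawn here, read from left to right, is a bimolecular alkylation of a sulfide by an alkyl halide to a sulfonium salt.

What would a forecaster make of these structures alone? The forecaster pictured S5 attacking C7 from the side opposite Br1. It reasoned that one transition state would serve the whole change with no intermediate, so the path should run in one stage. The forecaster reasoned that the reaction would create charge from neutral partners, so C7-Br1 would change before S5-C7. The forecaster concluded that the transition state would lie near the middle of the path. It expected bromide to be a good leaving group and the vinyl group beside C7 to lower the barrier.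

A sceptic fixes the terms before any number: energies are given in electronic energy at B3LYP-D3(BJ)/ma-def2-SVP (with p functions on hydrogen) in a conductor-like polarizable continuum model of acetonitrile, unless something else is named, and a barrier is counted from the complex of the two partners; the geometries were optimised in that medium too. By bond order is meant the Wiberg bond order in the IAO basis.

Where does the transition state lie? The transition state comes at 48% of the stretch of the path in which the bonds change. What do S5-C7 and C7-Br1 look like there? At 48% of the stretch of the path in which the bonds change the electronic energy at B3LYP-D3(BJ)/ma-def2-SVP (with p functions on hydrogen) in a conductor-like polarizable continuum model of acetonitrile is 10.3 kcal/mol above the complex of the two partners, with S5-C7 at 2.63 Å (bond order 0.30), C7-Br1 at 2.67 Å (0.34). The blind forecast that the transition state would be central holds: judged by how far the bond changes have come at the transition state, 48% on average (under 40% early, over 60% late), the transition state is central; the per cent of the stretch says where it lies on the way, which is another measure.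

How high is that point, then? The computed climb comes out as a barrier of 18.8 kcal/mol in electronic energy above the complex of the two partners at ωB97M-V/def2-TZVP//B3LYP-D3(BJ)/ma-def2-SVP (with p functions on hydrogen) in a conductor-like polarizable continuum model of acetonitrile. Beside it stands a barrier of 10.3 kcal/mol in electronic energy above the complex of the two partners at B3LYP-D3(BJ)/ma-def2-SVP (with p functions on hydrogen) in a conductor-like polarizable continuum model of acetonitrile. The blind forecast of 18.0 kcal/mol for the barrier in electronic energy above the complex of the two partners at B3LYP-D3(BJ)/ma-def2-SVP (with p functions on hydrogen) in a conductor-like polarizable continuum model of acetonitrile came out 7.7 kcal/mol too high.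

How many stages does the path have? The blind forecast that the path would run in one stage holds: along the path the bonds change in one stage. On the sequence of the two bonds, the forecast that C7-Br1 would change before S5-C7 along the path has the numbers leaning for it: the bond orders put C7-Br1 ahead, though its lead is not large enough on every measure for a firm call.

And what do S5-C7 and C7-Br1 look like on the far side of the transition state? At 76% of the stretch of the path in which the bonds change the electronic energy at B3LYP-D3(BJ)/ma-def2-SVP (with p functions on hydrogen) in a conductor-like polarizable continuum model of acetonitrile is 6.6 kcal/mol above the complex of the two partners, with S5-C7 at 2.27 Å (bond order 0.63), C7-Br1 at 2.98 Å (0.10). At 76% of that stretch the path is not yet at its end: the energy there lies 14.5 kcal/mol above the minimum at the product end of the path. The calculation gives a -7.9 kcal/mol reaction energy in electronic energy between the minima at the two ends of the path at B3LYP-D3(BJ)/ma-def2-SVP (with p functions on hydrogen) in a conductor-like polarizable continuum model of acetonitrile.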